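The question is how the step `O=c1o[cH:9][cH:7][cH:6][c:5]1Cl.FC(F)[C:1]#[CH:4]>>O=C1O[C@H:9]2[CH:7]=[CH:6][C@:5]1(Cl)[C:1](C(F)F)=[CH:4]2` runs from its reactant end to its product end, where its transition state lies and how high its barrier is.

The answer starts at the reactant end, with two molecules: a six-membered ring and an alkyne. As drawn, from left to right, this step is a Diels-Alder reaction of a 2-pyrone with an alkyne.

The ring holds one oxygen atom and five carbon atoms, and the carbonyl carbon is bonded to that ring oxygen. Going round from the ring oxygen the other way, one meets C9, C7, C6 and C5, and C5 closes the ring back to the carbonyl carbon. C5 carries the chlorine atom. C9 carries a hydrogen atom and is bonded to the ring oxygen. In the alkyne, C1 carries the difluoromethyl group, C4 carries a hydrogen atom, and C1-C4 is the triple bond.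

Two bonds form in this step: C5-C1 and C9-C4. The drawn product shows what happens around them: C6-C7 rises to a double bond, C5-C6 and C7-C9 each drop to a single bond, and C1-C4 is a double bond there. In the product, C5 and C9 are joined by three bridges: the carbonyl carbon with the ring oxygen, C6 with C7, and C1 with C4.

The course of the path is for the calculation to tell. Energies are given in electronic energy at B3LYP-D3(BJ)/def2-SVP in the gas phase, unless something else is named, and a barrier is counted from the complex of the two partners. By bond order is meant the Wiberg bond order in the IAO basis.

The pairs to watch are C5 with C1 and C9 with C4. At 3% of the stretch of the path in which the bonds change the electronic energy at B3LYP-D3(BJ)/def2-SVP in the gas phase is 13.3 kcal/mol above the complex of the two partners, with C5-C1 at 2.73 Å (bond order 0.04), C9-C4 at 2.54 Å (0.07).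

Where does the transition state lie? The transition state lies at 37% of the stretch of the path in which the bonds change.

How high is the barrier? The climb to the transition state comes to a barrier of 23.8 kcal/mol in electronic energy above the complex of the two partners at B3LYP-D3(BJ)/def2-SVP in the gas phase. Beside it stands a barrier of 26.4 kcal/mol in electronic energy above the complex of the two partners at ωB97M-V/def2-TZVP//B3LYP-D3(BJ)/def2-SVP in the gas phase.

How far have the two forming bonds come at the transition state? The two forming bonds have made 33% of their change in bond order at the transition state, on average: by that measure (under 40% early, over 60% late) it is early; where it lies on the way, in per cent of the stretch, is another measure. The path has a single stage.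

The pairs to read next are again C5 with C1 and C9 with C4. At 75% of the stretch of the path in which the bonds change the electronic energy at B3LYP-D3(BJ)/def2-SVP in the gas phase is 0.4 kcal/mol above the complex of the two partners, with C5-C1 at 2.02 Å (bond order 0.68), C9-C4 at 1.61 Å (0.91).

At 75% of that stretch the path is not yet at its end: the energy there lies 32.7 kcal/mol above the minimum at the product end of the path. The calculation gives a reaction energy of -32.3 kcal/mol in electronic energy between the minima at the two ends of the path at B3LYP-D3(BJ)/def2-SVP in the gas phase.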